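`C[Si](C)(C)O[C:3]1=[C:5](C#N)[C@@H:4]2O[C@H:6]1[CH:2]=[CH:1]2`

The bonds that have to break are C4-C1 and C6-C2, and the drawing shows no bond forming between atoms that start apart. The step as drawn is `C[Si](C)(C)O[C:3]1=[C:5](C#N)[C@@H:4]2O[C@H:6]1[CH:2]=[CH:1]2>>C[Si](C)(C)O[c:3]1[c:5](C#N)[cH:4]o[cH:6]1.[CH:1]#[CH:2]`.

As drawn, from left to right, this step is a retro-Diels-Alder loss of an alkyne from a 7-oxanorbornadiene to a furan.

The reactant, `C[Si](C)(C)O[C:3]1=[C:5](C#N)[C@@H:4]2O[C@H:6]1[CH:2]=[CH:1]2`, is bicyclic: a six-membered carbon ring bridged by one oxygen atom. That oxygen links the bridgehead carbons C4 and C6, and it keeps both of its links on the two sides of the arrow. C3 carries the trimethylsilyloxy group and C5 the cyano group, and both groups appear unchanged on the right of the arrow. The ring holds two drawn double bonds, C5-C3 and C2-C1.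

C4-C1 runs from one bridgehead to C1, and C6-C2 runs from the other bridgehead to C2. Once both are broken, C1 and C2 leave as `[CH:1]#[CH:2]`. The other piece is `C[Si](C)(C)O[c:3]1[cH:6]o[cH:4][c:5]1C#N`, which has a five-membered ring containing the oxygen. In the drawn product, C4-C5 and C3-C6 gain double-bond character and C5-C3 drops to a single bond. C2-C1, drawn double in the reactant, is drawn triple in the departing fragment.

The structures give the connectivity and stop there; the energies and the course of the bond changes have to come from the calculation. For this account, the level is B3LYP-D3(BJ)/def2-SVP in the gas phase and the energies are given in electronic energy, unless something else is named; a barrier is counted from the minimum at the reactant end of the path. In addition, by bond order is meant the Wiberg bond order in the IAO basis.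

The atoms to watch along the path are C1 and C2, joined to the bridgeheads as C1 to C4 and C2 to C6. 1% into the stretch of the path in which the bonds change, the electronic energy at B3LYP-D3(BJ)/def2-SVP in the gas phase stands at 5.5 kcal/mol above the minimum at the reactant end of the path; C4-C1 is 1.62 Å long (bond order 0.93), C6-C2 is 1.67 Å long (0.91).

How high is the barrier for this step? The calculation gives a barrier in electronic energy above the minimum at the reactant end of the path at B3LYP-D3(BJ)/def2-SVP in the gas phase that comes to 41.7 kcal/mol. Right beside it stands a barrier in electronic energy above the minimum at the reactant end of the path at ωB97M-V/def2-TZVP//B3LYP-D3(BJ)/def2-SVP in the gas phase that comes to 46.4 kcal/mol. The path runs in one stage.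

Where on the path does the transition state lie? The transition state comes at 55% of the stretch of the path in which the bonds change.

How far have the bond changes come at that point? Judged by how far the bond changes have come at the transition state, 63% on average (under 40% early, over 60% late), the transition state is late; the per cent of the stretch says where it lies on the way, which is another measure.

The atoms to look at there are again C1 and C2, with their partners C4 and C6. 55% into the stretch of the path in which the bonds change, the electronic energy at B3LYP-D3(BJ)/def2-SVP in the gas phase stands at 41.7 kcal/mol above the minimum at the reactant end of the path; C4-C1 is 2.15 Å long (bond order 0.39), C6-C2 is 2.23 Å long (0.34).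

At 55% of that stretch the path is not yet at its end: the energy there lies 21.3 kcal/mol above the minimum at the product end of the path. The whole step carries a reaction energy in electronic energy between the minima at the two ends of the path at B3LYP-D3(BJ)/def2-SVP in the gas phase that comes to 20.4 kcal/mol.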